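How high is the climb that opens this four-membered ring? We put the step on the board: `C[C@@:3]1(c2ccccn2)[CH:2]=[CH:8][O:1]1>>C/[C:3](c1ccccn1)=[CH:2]/[CH:8]=[O:1]`. As drawn, from left to right, this step is a four-electron ring opening of a 2H-oxete.

Let us read the reactant atom by atom. The ring holds O1, C3, C2 and C8. C3 is the saturated ring carbon, and it carries a methyl group and a pyridine ring, attached through the carbon next to the pyridine nitrogen. C2 and C8 share the ring's double bond, each with one hydrogen, and C8 is bonded to O1.

Now we look across to the product, where the ring is gone. O1-C3 breaks. O1-C8 rises to a double bond. C2-C3 rises to a double bond. C8-C2 drops to a single bond. All four bonds of the ring change, and no new bond forms between atoms that were apart.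

That leaves us several questions. How far has O1-C3 stretched at the saddle point? What have the three other ring bonds done by then? Does O1 take up charge as it parts from C3, and does C3 give any up?

By bond order is meant the Wiberg bond order in the IAO basis, by charge the IAO charge, at B3LYP-D3(BJ)/def2-SVP. We begin the breaking bond with O1-C3 at 1.49 Å at the reactant end of the path and arrive at O1-C3 at 2.08 Å at the transition state. O1-C3 stands at 59% of its change in bond order. The three other ring bonds show a bond order of 1.37 for O1-C8, a bond order of 1.16 for C2-C3 and a bond order of 1.53 for C8-C2.

On to the charges, oxygen and then carbon. For the oxygen the calculation has O1 with a charge of -0.39 e at the reactant end of the path and O1 with a charge of -0.46 e at the transition state. For the ring carbon we read C3 with a charge of 0.25 e at the reactant end of the path and C3 with a charge of 0.25 e at the transition state.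

Where between reactant and product does this structure lie? The saddle point is central, and the path has a single stage.

Now we can turn to the height. Energies are given in electronic energy at PBE0-D3(BJ)/def2-SVP//B3LYP-D3(BJ)/def2-SVP in the gas phase, unless something else is named, and a barrier is counted from the reactant at its lowest located minimum. For opening the ring, the calculation gives a barrier in electronic energy above the reactant at its lowest located minimum at PBE0-D3(BJ)/def2-SVP//B3LYP-D3(BJ)/def2-SVP in the gas phase that comes to 26.1 kcal/mol. And where does the step end? It ends with a -21.5 kcal/mol reaction energy in electronic energy between the separate, relaxed molecules of the two sides at PBE0-D3(BJ)/def2-SVP//B3LYP-D3(BJ)/def2-SVP in the gas phase.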